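`CC(=O)c1ccc([C:8](=[O:1])[CH:7]=[C:3]=[O:9])cc1.C[C:2]#[CH:5]>>CC(=O)c1ccc(-[c:8]2[o:1][c:2](C)[cH:5][c:3](=[O:9])[cH:7]2)cc1`

`CC(=O)c1ccc([C:8](=[O:1])[CH:7]=[C:3]=[O:9])cc1.CO[C:2]#[CH:5]>>CO[c:2]1[o:1][c:8](-c2ccc(C(C)=O)cc2)[cH:7][c:3](=[O:9])[cH:5]1`

Read from left to right, both reactions drawn here are of one class: each is a [4+2] cycloaddition of an alpha-oxoketene with an alkyne to a 4H-pyran-4-one.

The single change between the two structures sits on C2 of the alkyne: the methyl member carries a methyl group there, and the methoxy member a methoxy group, attached through its oxygen. The other partner is the same in both members: an alpha-oxoketene whose chain runs from the ketone carbon C8, with its oxygen O1, through C7, which bears one hydrogen, to the ketene carbon C3 and its oxygen O9. C8 is attached to a benzene ring that holds an acetyl group at the para position. The alkyne is terminal: C5 bears a hydrogen.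

Two bonds form in each member: O1-C2 and C3-C5. Neither member breaks a bond outright. O1-C8 drops to a single bond, C7-C3 drops to a single bond, C8-C7 rises to a double bond, and the C2-C5 triple bond becomes a ring double bond. The changed group stands directly on C2, an atom that gains a new bond, and next to C5, the other alkyne carbon, which gains one too.

Each product has a six-membered ring with one oxygen in it. Its atoms run O1, C2, C5, C3, C7, C8. C3 carries O9 as the ring carbonyl, C8 carries the acetyl-bearing benzene ring, and C2, next to O1, carries the changed group.

The energies in both media rest on the geometries optimised in the gas phase; which barrier is the lower is said only for gaps over 1.0 kcal/mol; the numbers compared are electronic energies at B3LYP-D3(BJ)/def2-SVP; for either member a barrier is the height above the separated molecules.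

In the gas phase one finds a barrier of 12.0 kcal/mol for the methyl member and of 2.6 kcal/mol for the methoxy member: the methoxy member has the lower barrier, by 9.4 kcal/mol.

For the methyl member the barrier in a conductor-like polarizable continuum model of acetonitrile is 14.3 kcal/mol, for the methoxy member it is 5.5 kcal/mol; the methoxy member's is the lower by 8.8 kcal/mol.

The barriers move by +2.3 kcal/mol for the methyl member and by +2.9 kcal/mol for the methoxy member between the gas phase and the conductor-like model of acetonitrile: the gap (the methoxy member's barrier less the methyl member's) goes from -9.4 kcal/mol to -8.8 kcal/mol and so moves by 0.6 kcal/mol.

For the 301 pairs counted in this class, which 218 reactions make up, the sizes of the moves have these medians: 2.6 kcal/mol for a barrier, 0.4 kcal/mol for a gap; for eight of ten gaps the move is 0.7 kcal/mol or less; where the gap is called in the gas phase, in 196 pairs, the order holds in the conductor-like model of acetonitrile in 170, turns in 2 and is too close to call in 24; this pair is one of those counted.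

If a further pair of this class is in question, what the gap is in the gas phase serves as the estimate in the conductor-like model of acetonitrile, and eight of ten stay within 0.7 kcal/mol of that; a single barrier is another matter: its median move, 2.6 kcal/mol, is at least twice the gap's, 0.4 kcal/mol; what is counted is what the change of medium does to a pair's gap, not the error of the continuum model.

This pair's own move of the gap, 0.6 kcal/mol, lies within the 0.7 kcal/mol that covers eight cases of ten; the methoxy member has the lower barrier in the gas phase and in the conductor-like model of acetonitrile alike: the order holds.

How often such an estimate holds was counted on some computed cases of the class; for further cases it may hold less often.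

The gas-phase barriers are better taken from ωB97M-V/def2-TZVP, which on the same geometries gives 19.6 kcal/mol for the methyl member and 9.5 kcal/mol for the methoxy member.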